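`C=[C:2](C)[C:4](=O)[N:6](N)[CH:9]=O`

The bonds of this step change in a ring of four reacting atoms at the saddle point, C2, C4, N6 and C9, and the reaction as drawn is `C=[C:2](C)[C:4](=O)[N:6](N)[CH:9]=O>>C=[C:2](C)[CH:9]=O.N[N:6]=[C:4]=O`. A carbon-carbon bond forms, a carbon-carbon bond breaks, a carbon-nitrogen bond breaks and a carbon-nitrogen single bond becomes a double bond: this pattern the step shares with the other members of its class, steps that start from one molecule, all from two public data sets, all recomputed at one level. The sorting looks at the changing bonds and at which of them share an atom, at nothing beyond in the molecule; the members hold up to 10 non-hydrogen atoms.

The reactant is one open-chain molecule with three groups on N6: an amino group, a formyl group whose carbon is C9, and an acyl group whose carbonyl carbon is C4. C9 bears a hydrogen and a doubly bonded oxygen, and C4 bears a doubly bonded oxygen as well. The acyl group runs on from C4 to C2, an alkene carbon that bears a methyl group and, through its carbon-carbon double bond, a methylene end. C4-C2 breaks and N6-C9 breaks, which takes the one molecule apart into two. C2-C9 forms, and the formyl group stands on C2 in the product, an unsaturated aldehyde. N6-C4 rises to a double bond, and the other product is an isocyanate: C4 is bonded to N6 and its oxygen alone, and N6 bears the amino group and C4.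

One level throughout, B3LYP-D3(BJ)/def2-SVP, gas phase, geometries and harmonic frequencies included; in this class one molecule passes through the saddle point; each barrier is taken from the minimum at the reactant end of the path. To the electronic barrier is added the change in zero-point energy, the energy that a molecule's vibrations keep even at absolute zero. This step's barrier: 76.4 kcal/mol in electronic energy, 73.2 kcal/mol with zero-point energy; the correction is -3.2 kcal/mol. 151 steps counted for the class: a median correction of -3.2 kcal/mol, four in five between -4.2 kcal/mol and -2.4 kcal/mol; this step's correction lies inside that range. With 3.2 kcal/mol taken off, the electronic barrier met the barrier with zero-point energy within 1.0 kcal/mol in at least four of five counted steps; the same serves for a further step of the class. Here: 73.2 kcal/mol with the median correction, 73.2 kcal/mol by the calculation: 0.0 kcal/mol apart, inside the margin.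

How often such an estimate holds was counted on some computed cases of the class; for further cases it may hold less often.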